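`C1CC1/[CH:7]=[CH:1]/COC/[CH:6]=[CH:2]/[CH:9]=[CH2:3]`

Two new bonds have to be made: C3-C7 forms and C6-C1 forms. No bond breaks outright. In the drawn structures C3-C9 drops to a single bond, C2-C6 drops to a single bond and C7-C1 drops to a single bond, while C9-C2 rises to a double bond.

Where do these atoms sit? The starting material is `C1CC1/[CH:7]=[CH:1]/COC/[CH:6]=[CH:2]/[CH:9]=[CH2:3]`. C6, C2, C9 and C3 make up a chain of two conjugated double bonds, with C3 as its methylene end. C7 and C1 are the two carbons of an isolated double bond, and C7 carries the cyclopropyl group. An ether chain of a methylene, an oxygen and a methylene links C1 to C6, so both reacting parts belong to one molecule.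

What does ring closure produce? The product is `C1CC1[C@@H:7]1[CH2:3][CH:9]=[CH:2][C@H:6]2COC[C@H:1]21`. The six labelled carbons now lie in a cyclohexene ring. C6 and C1 are also members of a five-membered ring that holds the oxygen, so the two rings share C6-C1. The cyclopropyl group stays untouched on C7.

Which shape does the saddle point take? The calculation locates a cis transition state, and its geometry, like those of the minima on both sides, was optimised at B3LYP-D3(BJ)/def2-SVP in the gas phase.

How high is the barrier at the geometry's own level, and what does every other level make of it? A convention comes before the numbers: energies are given in electronic energy at B3LYP-D3(BJ)/def2-SVP in the gas phase, unless something else is named, and a barrier is counted from the reactant at its lowest located minimum. For the climb from the open chain to the saddle point the result is a barrier in electronic energy above the reactant at its lowest located minimum at B3LYP-D3(BJ)/def2-SVP in the gas phase that comes to 23.1 kcal/mol. The ring closure itself has a reaction energy in electronic energy between the separate, relaxed molecules of the two sides at B3LYP-D3(BJ)/def2-SVP in the gas phase that comes to -35.3 kcal/mol.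

What remains when the dispersion term is left out and the basis set is kept? A single-point evaluation yields a barrier in electronic energy above the reactant at its lowest located minimum at B3LYP/def2-SVP//B3LYP-D3(BJ)/def2-SVP in the gas phase that comes to 31.3 kcal/mol. Next to it stands a reaction energy in electronic energy between the separate, relaxed molecules of the two sides at B3LYP/def2-SVP//B3LYP-D3(BJ)/def2-SVP in the gas phase that comes to -27.9 kcal/mol. As for the term itself, at B3LYP-D3(BJ)/def2-SVP, in electronic energy, the D3(BJ) dispersion term lowers the barrier, counted from the reactant at its lowest located minimum, by 8.1 kcal/mol.

What happens when the dispersion term is kept and the other basis set is taken? Here the computed values are a barrier in electronic energy above the reactant at its lowest located minimum at B3LYP-D3(BJ)/6-31G(d)//B3LYP-D3(BJ)/def2-SVP in the gas phase that comes to 22.7 kcal/mol and a reaction energy in electronic energy between the separate, relaxed molecules of the two sides at B3LYP-D3(BJ)/6-31G(d)//B3LYP-D3(BJ)/def2-SVP in the gas phase that comes to -35.4 kcal/mol. Set against B3LYP-D3(BJ)/def2-SVP, B3LYP-D3(BJ)/6-31G(d)//B3LYP-D3(BJ)/def2-SVP moves the barrier, counted from the reactant at its lowest located minimum, by 0.4 kcal/mol, which counts as about the same, both in electronic energy in the gas phase.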